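What exactly changes between the two sides of this step, atom by atom?

Start with the groups on the reacting atoms, as the drawing has them: `[N-:4]=[N+:8]=[O:2].COC(=O)[C:6]#[C:5]C(F)(F)F>>COC(=O)[c:6]1[o:2][n:8][n:4][c:5]1C(F)(F)F`. As drawn, from left to right, this step is a 1,3-dipolar cycloaddition of nitrous oxide to an alkyne.

The left side holds two molecules. One is a chain of three atoms, with N8 in the middle: N4 is a terminal nitrogen with a formal negative charge, N8 bears a formal positive charge, and O2 is a terminal oxygen, each end joined to N8 by a double bond. The other is an alkyne whose triple bond runs between C6 and C5. C6 carries a methyl ester group, attached through its carbonyl carbon, and C5 carries a trifluoromethyl group; neither alkyne carbon bears a hydrogen. The right side holds one molecule, a neutral ring of five atoms: O2, N8, N4, C5 and C6, in that order round the ring. Two bonds are new on this side, O2-C6 and N4-C5, and no bond breaks as drawn. C6-C5, a triple bond on the left, is a ring bond on the right, and O2-N8 and N8-N4, both double on the left, are ring bonds too. The formal charges of the left side are gone.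

Both levels are run on one set of geometries, from B3LYP-D3(BJ)/def2-SVP; by reaction energy is meant the difference between the separate, relaxed molecules of the two sides; all energies are electronic energies in the gas phase. From B3LYP-D3(BJ)/def2-SVP to B3LYP-D3(BJ)/def2-TZVP this step's reaction energy goes from -45.6 kcal/mol to -39.1 kcal/mol: a shift of +6.5 kcal/mol. Among the 56 steps counted for this class, the same change of level shifts the reaction energy by +5.8 kcal/mol in the median, by +5.3 kcal/mol to +6.7 kcal/mol in eight of ten; this step is among those counted and lies inside that span. As to a further step of the class, the reaction energy at B3LYP-D3(BJ)/def2-TZVP is estimated as the one at B3LYP-D3(BJ)/def2-SVP plus 5.8 kcal/mol, with a margin of 0.9 kcal/mol, that span's farthest reach from its median; that margin is on the change of level alone. This step by the rule: -45.6 kcal/mol plus 5.8 kcal/mol comes to -39.8 kcal/mol; the value computed at B3LYP-D3(BJ)/def2-TZVP is -39.1 kcal/mol; the difference, 0.7 kcal/mol, is inside the margin.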